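Read the drawing with me, starting at the groups on the reacting atoms: `C[C:3](=[O:1])/[CH:2]=[C:4](/C(F)F)[CH3:5]>>C/[C:3]([OH:1])=[CH:2]/[C:4](C(F)F)=[CH2:5]`. The difluoromethyl group stands on C4, and C4 also holds the methyl carbon C5, the source of H5; a further methyl group stands on C3, the carbonyl carbon. The step drawn here, read from left to right, is a [1,5] sigmatropic shift of hydrogen from a methyl group, cis to the carbonyl group, to the oxygen of an enone or enal, giving a dienol. What do you have on each side? The left side is the enone `C[C:3](=[O:1])/[CH:2]=[C:4](\[CH3:5])C(F)F`, with its carbonyl group at C3-O1 and its carbon-carbon double bond at C4-C2. The right side is the dienol `[CH2:5]=[C:4](/[CH:2]=[C:3](/C)[OH:1])C(F)F`, with its hydroxyl group on C3 and a methylene end at C5. Which bonds are new, and which are gone? H5-O1 forms and H5-C5 breaks. And the carbon chain? C5-C4 rises to a double bond and C2-C3 rises to a double bond, while C4-C2 drops to a single bond and C3-O1 drops to a single bond. A single level serves throughout, B3LYP-D3(BJ)/def2-SVP in the gas phase, for geometries and harmonic frequencies too; for both reaction energies the reactant side's energy is taken off the product side's: a difference between the reactant and the product, each at its lowest located minimum; throughout this class one molecule becomes another. The electronic reaction energy of this step, 10.6 kcal/mol, becomes 11.4 kcal/mol with zero-point energy: the correction amounts to +0.8 kcal/mol. With the count of molecules unchanged no vibration is won from free motion or lost to it; each vibration holds zero-point energy even at absolute zero, and the correction comes from how stiff the vibrations are on either side. Leaving the class aside and counting all 14,077 computed steps in which one molecule becomes another, none larger than 26 non-hydrogen atoms, the middle one of the corrections is 0.0 kcal/mol; four in five stay between -0.9 kcal/mol and +1.8 kcal/mol; for any such step of a class not counted here the electronic reaction energy stands as the estimate; margin 1.8 kcal/mol. In this one class 153 steps are counted: median correction +0.8 kcal/mol, four fifths of them between +0.5 kcal/mol and +1.0 kcal/mol; this step's own correction lies inside that range. On a further step of the class the estimate of the reaction energy with zero-point energy is its electronic reaction energy plus 0.8 kcal/mol, give or take 0.3 kcal/mol, that range's farthest reach from its median; the margins told here describe the correction's spread, not the reaction energy's accuracy. Worked on this step, the rule by the count of molecules keeps 10.6 kcal/mol; computed: 11.4 kcal/mol; 0.8 kcal/mol apart, inside the count's margin of 1.8 kcal/mol. With the class's median, 10.6 kcal/mol plus 0.8 kcal/mol, the estimate for this step, 11.4 kcal/mol, meets the computed value to the tenth; on this step the class's rule is the closer of the two.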